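In the reactant `C[N:2]([C:3](c1ccc([N+](=O)[O-])cc1)=[O:4])[SiH:9](C)C`, nitrogen N2 carries three groups: a methyl group, the carbonyl carbon C3 and the silicon atom Si9. Carbon C3 is double-bonded to oxygen O4, and its third partner is a benzene ring with a nitro group on the ring carbon opposite the point of attachment. Silicon Si9 bears two methyl groups and one hydrogen atom besides N2. This molecule is an amide with a silyl group on its nitrogen. The product `C/[N:2]=[C:3](\c1ccc([N+](=O)[O-])cc1)[O:4][SiH:9](C)C` is a silyl imidate with the same nitro-substituted ring on C3. As drawn, from left to right, this step is a 1,3-shift of a silyl group from nitrogen to oxygen. The atoms N2, C3 and O4 form a chain of three, and Si9 is bonded to the nitrogen end of that chain in the reactant and to the oxygen end in the product. Si9-O4 is the new bond on the product side, and Si9-N2 is gone. N2-C3 rises to a double bond, and C3-O4 drops to a single bond. In the reactant, O4 has C3 as its sole neighbour; in the product it has two neighbours, C3 and Si9. Nitrogen N2 has two neighbours in the product, the methyl carbon and C3. A reaction energy is the difference between the reactant and the product, each at its lowest located minimum; one set of geometries, optimised at B3LYP-D3(BJ)/def2-SVP, serves both levels; the energies are electronic, in the gas phase. This step's reaction energy reads 0.9 kcal/mol at M06-2X/def2-TZVP and 1.8 kcal/mol at ωB97M-V/def2-TZVP: the reaction energy shifts by +0.9 kcal/mol. Among the 198 steps counted for this class, shifts run from +0.5 kcal/mol to +1.4 kcal/mol in eight cases of ten, with a median of +0.9 kcal/mol; this step, one of those counted, lies inside that span. For a further step of this class, the reaction energy at ωB97M-V/def2-TZVP is estimated as the one at M06-2X/def2-TZVP plus 0.9 kcal/mol, usually to within 0.5 kcal/mol, that span's farthest reach from its median; the margin is on the shift between the two levels alone, not on how accurate either level is. On this step 0.9 kcal/mol plus 0.9 kcal/mol gives 1.8 kcal/mol, which is the value computed at ωB97M-V/def2-TZVP to the tenth.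

How often such an estimate holds was counted on some computed cases of the class; for further cases it may hold less often.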